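`CC(=O)[C:3]#[N+:1][N-:8]C.CO[C:4](C)=[CH2:6]`

Ring of five reacting atoms at the saddle point: C3, N1, N8, C4 and C6, in the reaction `CC(=O)[C:3]#[N+:1][N-:8]C.CO[C:4](C)=[CH2:6]>>CO[C@@:4]1(C)[N:8](C)[N:1]=[C:3](C(C)=O)[CH2:6]1`. As drawn, from left to right, this step is a 1,3-dipolar cycloaddition of a nitrile imine to an alkene. Reading the drawing: C3 carries the acetyl group and a triple bond to N1, N1 bears the positive formal charge, and N8, with its methyl group, bears the negative one. On the other partner, C4 holds a methoxy group and a methyl group, and C6 is the methylene end. C3-C6 forms and N8-C4 forms, so a five-membered ring closes in the product. C6-C4 drops to a single bond. C3-N1 is drawn triple on the left and double on the right.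

All the energies below use one set of structures: the saddle point and the minima on both sides were optimised at B3LYP-D3(BJ)/def2-SVP, and every other level is a single point on those geometries. Open for me: how high is the barrier at that level, and what is the reaction energy? How far do those numbers differ at the other levels, and in which direction?

Here the level is B3LYP-D3(BJ)/def2-SVP in the gas phase, energies are told in electronic energy and a barrier is measured from the separated molecules, save where something else is named. For the climb to the saddle point, the calculation finds a barrier of 3.6 kcal/mol above the separated molecules, in electronic energy at B3LYP-D3(BJ)/def2-SVP in the gas phase. The step as a whole carries a reaction energy that comes to -68.1 kcal/mol between the separate, relaxed molecules of the two sides, in electronic energy at B3LYP-D3(BJ)/def2-SVP in the gas phase.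

Now the second level, B3LYP-D3(BJ)/def2-TZVP, on the same geometries. Here the climb comes out as a barrier of 7.1 kcal/mol above the separated molecules, in electronic energy at B3LYP-D3(BJ)/def2-TZVP//B3LYP-D3(BJ)/def2-SVP in the gas phase. For the whole step it has a reaction energy that comes to -60.0 kcal/mol between the separate, relaxed molecules of the two sides, in electronic energy at B3LYP-D3(BJ)/def2-TZVP//B3LYP-D3(BJ)/def2-SVP in the gas phase. Going from B3LYP-D3(BJ)/def2-SVP to B3LYP-D3(BJ)/def2-TZVP//B3LYP-D3(BJ)/def2-SVP, in electronic energy in the gas phase, raises the barrier, counted from the separated molecules, by 3.5 kcal/mol.

Then the third, B3LYP/6-31G(d), again on those geometries. The climb now stands at a barrier of 10.9 kcal/mol above the separated molecules, in electronic energy at B3LYP/6-31G(d)//B3LYP-D3(BJ)/def2-SVP in the gas phase. The whole step comes out with a reaction energy that comes to -59.0 kcal/mol between the separate, relaxed molecules of the two sides, in electronic energy at B3LYP/6-31G(d)//B3LYP-D3(BJ)/def2-SVP in the gas phase. Going from B3LYP-D3(BJ)/def2-SVP to B3LYP/6-31G(d)//B3LYP-D3(BJ)/def2-SVP, in electronic energy in the gas phase, raises the barrier, counted from the separated molecules, by 7.3 kcal/mol. Outside that comparison, ωB97M-V/def2-TZVP, which benchmarks usually find more accurate, gives this step a barrier of 9.6 kcal/mol and a reaction energy of -72.5 kcal/mol on the same geometries.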